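Start with the groups at the reacting atoms, as you can read them off the drawing: `C[C:7](=[S:5])[O:2][c:8]1cccc(-c2ccc(F)cc2)c1>>C[C:7]([S:5][c:8]1cccc(-c2ccc(F)cc2)c1)=[O:2]`. The step drawn here, read from left to right, is a 1,3 shift of an aryl group from oxygen to sulfur in O-aryl thiono compounds. What sits on C7? A methyl group, a double bond to S5 and a single bond to O2. In the reactant S5 is bound to C7 alone, while O2 bridges C7 and C8. And C8? It is a carbon of a benzene ring, and its two ring neighbours each carry a hydrogen. Where is the second ring? Count round from C8 and you reach, at the meta position, the carbon that bears a para-fluorophenyl group, with the fluorine opposite the bond between the two six-membered rings. What are you dealing with, then? Two isomers, with no formal charge on any atom in either drawing. Which bonds have to change? C8-S5 forms and C8-O2 breaks. At C7, the C7-S5 bond drops to a single bond, and O2-C7 rises to a double bond. What is new in the product? C7 now bears a carbonyl oxygen, O2, which has no other partner. S5 has become the bridge between C7 and the ring carbon C8.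

The geometries come from B3LYP-D3(BJ)/def2-SVP; the barriers, electronic energies in the gas phase, count from the reactant at its lowest located minimum. This step's barrier reads 42.0 kcal/mol at B3LYP-D3(BJ)/def2-SVP and 43.7 kcal/mol at ωB97M-V/def2-TZVP, a move by +1.7 kcal/mol. In its class, 253 steps computed alike, the same change comes to +1.6 kcal/mol in the median and to between +1.0 kcal/mol and +2.2 kcal/mol in eight of ten: this step lies inside that span. A next step of this class computed alike: its barrier at B3LYP-D3(BJ)/def2-SVP plus the class's median, give or take 0.6 kcal/mol, is what to expect at ωB97M-V/def2-TZVP: it held in eight of ten or more of these steps. The bare distance between this step's two barriers is 1.7 kcal/mol; the class's median added gives a sum of 43.6 kcal/mol, 0.1 kcal/mol away: within the allowance. This step is one of the 253 steps counted.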